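On seeing `Cc1cc[n:1][c:7]([N:8]=[N+:5]=[N-:2])c1>>Cc1cc[n:1]2[c:7](c1)[n:8][n:5][n:2]2` the forecaster thought that the pyridine nitrogen N1 would swing its lone pair onto the terminal azide nitrogen N2. It reasoned that N1 would act as an internal nucleophile.

What do the drawn structures offer? Three nitrogens in a row, N8, N5 and N2, hang on C7, the ring carbon next to N1, and a methyl group sits on the ring carbon para to N1. One new bond appears in the drawing, N1-N2, and no atom leaves the molecule. The product as drawn carries a five-membered ring fused to the six-membered ring of the starting material.

The step drawn here, read from left to right, is an azide-tetrazole ring closure.

How high should the climb be? The forecaster assumed that the azide would only rehybridize, with no bond breaking at all. It expected partial bonding at the transition state and little buildup of charge. It reasoned that the methyl group would act as a weak donor toward N1 and should ease the closure by a small amount. From these points the forecaster judged what the barrier should be.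

What length should the new bond have at the transition state? The forecaster pictured N1-N2 there as long compared with the finished bond, yet well inside van der Waals contact. It expected the azide to be noticeably bent by then.

And the look of the transition state? The forecaster judged that bond length and azide bending would both be intermediate, and it concluded that the transition state would be central.

Now to the calculation. What kind of path joins the two ends? The path has a single stage. Its saddle point has a single imaginary frequency of 271i cm-1.

How long is the new bond along that path? The path closes with N1-N2 measuring 1.35 Å at the product end of the path. The optimised saddle point has N1-N2 measuring 1.99 Å at the transition state. The forecast of 1.95 Å for N1-N2 came out 0.04 Å too short, which counts as a hit.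

How far have the bonds come at that point? The bond orders are of Wiberg's kind, in the IAO basis and the charges are IAO charges, at B3LYP-D3(BJ)/def2-SVP. The saddle point carries a bond order of 0.44 for N1-N2 at the transition state, beside a bond order of 1.18 for C7-N8 and a bond order of 2.09 for N5-N2. N1-N2 has made 36% of its change in bond order. The blind forecast that the transition state would be central does not hold: the transition state is early.

What does the closure release or cost overall? Energies enter the story here, and what follows is electronic energy at ωB97M-V/def2-TZVP on geometries from B3LYP-D3(BJ)/def2-SVP in the gas phase wherever nothing else is named, with each barrier counted from the reactant at its lowest located minimum. The step as drawn has a reaction energy of -4.7 kcal/mol in electronic energy between the separate, relaxed molecules of the two sides at ωB97M-V/def2-TZVP//B3LYP-D3(BJ)/def2-SVP in the gas phase.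

Does a surrounding continuum alter the climb? For acetonitrile, going from the gas phase to the SMD (solvation model based on density) continuum model of acetonitrile at B3LYP-D3(BJ)/def2-SVP, in electronic energy, lowers the barrier, counted from the reactant at its lowest located minimum, by 2.3 kcal/mol. For toluene, going from the gas phase to the SMD (solvation model based on density) continuum model of toluene at B3LYP-D3(BJ)/def2-SVP, in electronic energy, lowers the barrier, counted from the reactant at its lowest located minimum, by 1.4 kcal/mol.

And how high is the barrier itself across the levels tried? With the saddle point and the minima on both sides kept as optimised at B3LYP-D3(BJ)/def2-SVP, the barrier in electronic energy above the reactant at its lowest located minimum in the gas phase comes to 20.3 kcal/mol at B3LYP-D3(BJ)/def2-SVP, 17.5 kcal/mol at B3LYP-D3(BJ)/6-31G(d), 20.7 kcal/mol at ωB97X-D/6-311+G(d,p), 21.6 kcal/mol at ωB97X-D/def2-TZVP and 19.8 kcal/mol at ωB97M-V/def2-TZVP. The blind forecast of 22.0 kcal/mol for the barrier in electronic energy above the reactant at its lowest located minimum at ωB97M-V/def2-TZVP//B3LYP-D3(BJ)/def2-SVP in the gas phase came out 2.2 kcal/mol too high.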